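Notes to self, reading the structures before anything else. The nitrile sulfide `C[C:9]#[N+:6][S-:4]` has C9 triple-bonded to N6 and N6 joined to S4, with a methyl group on C9, the positive formal charge on N6 and the negative one on S4. The alkene `C[C:2](C)=[CH:3]OC(F)(F)F` has its double bond between C2 and C3. C2 carries two methyl groups. C3 carries one hydrogen and the oxygen of a trifluoromethoxy group. Full labels, for when I come back to this: `C[C:9]#[N+:6][S-:4]` and `C[C:2](C)=[CH:3]OC(F)(F)F`.

Two ends meet two ends, and that gives a fork. The product on either path is a five-membered ring. On the methyl-bearing carbon at carbon path, `C[C:9]#[N+:6][S-:4].C[C:2](C)=[CH:3]OC(F)(F)F>>C[C:9]1=[N:6][S:4][C@H:3](OC(F)(F)F)[C:2]1(C)C`, C9-C2 forms and S4-C3 forms. On the methyl-bearing carbon at sulfur path, `C[C:9]#[N+:6][S-:4].C[C:2](C)=[CH:3]OC(F)(F)F>>C[C:9]1=[N:6][S:4][C:2](C)(C)[C@@H:3]1OC(F)(F)F`, C9-C3 forms and S4-C2 forms. In both, C2-C3 drops to a single bond, and the drawn triple bond C9-N6 ends as a double bond in the ring. The pairing of the ends is the whole difference in the drawn bonds.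

From the structures one would expect the pairing to be settled by the frontier orbitals. The forecaster reasoned that the oxygen lone pair on C3 would push electron density onto C2. It thought that the two methyl groups on C2 would add to that push, which is probably mistaken, as they tend to push π electron density the other way, towards C3. The forecaster expected the filled orbital of the alkene to be largest at C2. It reasoned that the main interaction should pair this orbital with the empty orbital of the dipole, largest at C9. The forecaster thought that a bond from S4 to the oxygen-bearing C3 would get help from the oxygen lone pair. It reasoned that a long sulfur bond at C2 would still give the other path some relief. The forecaster thought that the trifluoromethyl group would weaken the oxygen as a donor. It judged that these last two effects should shrink the gap. The forecaster expected that the methyl-bearing carbon at carbon path would have the lower barrier by a stated gap.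

Energies are given in electronic energy at ωB97M-V/def2-TZVP//B3LYP-D3(BJ)/def2-SVP in the gas phase, unless something else is named, and a barrier is counted from the separated molecules. The order of the two barriers: the blind forecast that the methyl-bearing carbon at carbon path would have the lower barrier does not hold: the barrier in electronic energy above the separated molecules at ωB97M-V/def2-TZVP//B3LYP-D3(BJ)/def2-SVP in the gas phase on the methyl-bearing carbon at sulfur path, 12.7 kcal/mol, is lower than that on the methyl-bearing carbon at carbon path, 14.9 kcal/mol. The blind forecast of 3.0 kcal/mol for the gap by which the methyl-bearing carbon at carbon path would lie below the other, both barriers taken in electronic energy above the separated molecules at ωB97M-V/def2-TZVP//B3LYP-D3(BJ)/def2-SVP in the gas phase, came out 5.2 kcal/mol too large.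

In the calculation, the barrier in electronic energy above the separated molecules at ωB97M-V/def2-TZVP//B3LYP-D3(BJ)/def2-SVP in the gas phase of the methyl-bearing carbon at carbon path lies 2.2 kcal/mol above that of the methyl-bearing carbon at sulfur path. The methyl-bearing carbon at sulfur path is favoured over the methyl-bearing carbon at carbon path, of the paths computed.

Past the saddle points lie the two ring products, `CC1=NS[C@H](OC(F)(F)F)C1(C)C` and `CC1=NSC(C)(C)[C@@H]1OC(F)(F)F`. For the full step, the reaction energy in electronic energy between the separate, relaxed molecules of the two sides at ωB97M-V/def2-TZVP//B3LYP-D3(BJ)/def2-SVP in the gas phase on the methyl-bearing carbon at sulfur path, -48.1 kcal/mol, and that on the methyl-bearing carbon at carbon path, -49.0 kcal/mol, are about the same.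

Back to the saddle points themselves. Charges are IAO charges and bond orders are Wiberg bond orders in the IAO basis, at B3LYP-D3(BJ)/def2-SVP. The transition state is early in both paths. The two paths are about the same in the mean share of their change in bond order that the two forming bonds have made, the charge on S4 and the synchronicity, all at the transition state.

C9 comes next. At this atom, the charge on C9 at the transition state of the methyl-bearing carbon at carbon path, 0.11 e, is more negative than that at the transition state of the methyl-bearing carbon at sulfur path, 0.14 e. The alkene carbons are the remaining pair to look at. On the methyl-bearing carbon at carbon path, the transition state has C2 with a charge of -0.03 e at the transition state of the methyl-bearing carbon at carbon path and C3 with a charge of 0.03 e. On the methyl-bearing carbon at sulfur path, the transition state has C3 with a charge of -0.03 e at the transition state of the methyl-bearing carbon at sulfur path and C2 with a charge of 0.05 e.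

A final pair of barriers comes from the geometry's own level: the barrier in electronic energy above the separated molecules at B3LYP-D3(BJ)/def2-SVP in the gas phase on the methyl-bearing carbon at sulfur path, 7.7 kcal/mol, is lower than that on the methyl-bearing carbon at carbon path, 9.9 kcal/mol.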